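Both paths start from the same two molecules, and nothing can be said about them until the pairing of their atoms is clear. One is `CC(C)/[CH:6]=[S+:4]/[O-:8]`: C6 carries the isopropyl group and is double-bonded to S4, which carries a formal positive charge, and S4 is bonded to O8, which carries a formal negative charge. The other is `C[C:7]#[C:2]c1ccccn1`, an alkyne in which C7 carries a methyl group and C2 carries the pyridine ring. C6 and O8 are the two ends that must reach the two alkyne carbons, and there are exactly two ways to pair them.

On path 2, C6 bonds to C2 and O8 bonds to C7: `CC(C)/[CH:6]=[S+:4]/[O-:8].C[C:7]#[C:2]c1ccccn1>>CC(C)[C@H:6]1[S:4][O:8][C:7](C)=[C:2]1c1ccccn1`. On path 1 the partners are swapped, with C6 bonding to C7 and O8 bonding to C2: `CC(C)/[CH:6]=[S+:4]/[O-:8].C[C:7]#[C:2]c1ccccn1>>CC(C)[C@@H:6]1[S:4][O:8][C:2](c2ccccn2)=[C:7]1C`. Each way, a five-membered ring closes through C6, S4, O8 and the two alkyne carbons, C2-C7 drops from a triple to a double bond, and C6-S4 drops to a single bond. The forks differ in where the substituents land. In `C[C:7]1=[C:2](c2ccccn2)[C@@H:6](C(C)C)[S:4][O:8]1` the carbon with the pyridine ring is bonded to C6, and in `CC1=C(c2ccccn2)OS[C@H]1C(C)C` the carbon with the methyl group is.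

In what comes, bond orders are Wiberg bond orders in the IAO basis, at B3LYP-D3(BJ)/def2-SVP. A careful reader needs three things settled. How far have the two new bonds come at each transition state, and do they come equally? What does it take to reach each transition state from the common starting point? Do the two product rings differ in energy?

Take path 2. Its reacting atoms form a ring of five atoms at the transition state, and the optimised structure has 2.29 Å for C6-C2 and 2.08 Å for O8-C7 at the transition state of path 2. How much bond do those two distances stand for? A distance between carbon and carbon and one between oxygen and carbon cannot simply be laid side by side, and the bond orders are the measure to consult. On average the two forming bonds stand at 30% of their change in bond order. Is that share spread evenly over the pair? At the transition state of path 2, C6-C2 and O8-C7 are about equally far along.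

Path 1 gets the same questions. Here too the reacting atoms form a ring of five atoms, and the calculation finds 2.26 Å for C6-C7 and 2.23 Å for O8-C2 at the transition state of path 1. On average the two forming bonds stand at 28% of their change in bond order.

Now the heights. Any comparison needs its terms fixed, and here barriers are counted from the separated molecules; unless something else is named they are given in electronic energy, in the gas phase, at ωB97M-V/def2-TZVP//B3LYP-D3(BJ)/def2-SVP. With that common zero in place, from path 2 to path 1 the barrier in electronic energy above the separated molecules at ωB97M-V/def2-TZVP//B3LYP-D3(BJ)/def2-SVP in the gas phase goes up by 4.5 kcal/mol, from 18.4 kcal/mol to 22.9 kcal/mol. Path 2 is favoured over path 1, of the paths computed.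

What sets the two transition states apart? Position along the bond change is the obvious thing to test. The mean share of their change in bond order that the two forming bonds have made at the transition state of path 2, 30%, and that at the transition state of path 1, 28%, are about the same. In the calculation, the transition state is early in both paths. The next thing to test is how evenly each pair of new bonds shares the change. The synchronicity at the transition state of path 1, 0.88, is smaller than that at the transition state of path 2, 0.98.

The products remain to be examined, two five-membered rings with the same atoms and swapped substituents. The reaction energy in electronic energy between the separate, relaxed molecules of the two sides at ωB97M-V/def2-TZVP//B3LYP-D3(BJ)/def2-SVP in the gas phase on path 1, -53.0 kcal/mol, is higher than that on path 2, -55.3 kcal/mol.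

A last check concerns the functional used for the geometries: what do the two barriers look like there? The barrier in electronic energy above the separated molecules at B3LYP-D3(BJ)/def2-SVP in the gas phase on path 2, 7.6 kcal/mol, is lower than that on path 1, 11.8 kcal/mol.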